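A methyl group, a dioxolane ring and a methoxy group sit on the atoms that react in `C[C:1](=[O:10])[C:2](C1OCCO1)=[C:9]=[O:8].CO[C:3]#[CH:6]>>CO[c:3]1[o:10][c:1](C)[c:2](C2OCCO2)[c:9](=[O:8])[cH:6]1`. The step drawn here, read from left to right, is a [4+2] cycloaddition of an alpha-oxoketene with an alkyne to a 4H-pyran-4-one. In the alpha-oxoketene `C[C:1](=[O:10])[C:2](C1OCCO1)=[C:9]=[O:8]` the reacting atoms make up the chain O10, C1, C2, C9. C1 carries the methyl group and is doubly bonded to O10. C2 stands between C1 and C9, is doubly bonded to C9 and carries the dioxolane ring, attached through the ring carbon that lies between the two ring oxygens. That substituent is a five-membered ring of three carbon atoms and two oxygen atoms. C9 is the central carbon of the ketene unit: it is doubly bonded to C2 and to O8 and carries no further group. In the alkyne `CO[C:3]#[CH:6]`, C3 and C6 are joined by a triple bond. C3 carries the methoxy group, bound through its oxygen, and C6 is the end of the alkyne and carries a hydrogen.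

Two bonds form between the partners. O10-C3 joins the oxygen of the acetyl group to the carbon with the methoxy group, and C9-C6 joins the ketene carbon to the carbon with the hydrogen. No bond breaks in the step as drawn. Along the chain, O10-C1 drops to a single bond, C1-C2 rises to a double bond and C2-C9 drops to a single bond. The triple bond C3-C6 drops to a double bond. O8 is drawn doubly bonded to C9 on both sides of the arrow, and it stands outside the new ring. The drawn product is `CO[c:3]1[o:10][c:1](C)[c:2](C2OCCO2)[c:9](=[O:8])[cH:6]1`, and its central ring has six members. Going round that ring from the oxygen, O10 is bound to C3 and C1, C1 keeps the methyl group, C2 keeps the dioxolane ring, C9 bears O8, C6 keeps its hydrogen, and C3 keeps the methoxy group. The methyl group, the dioxolane ring and the methoxy group are drawn unchanged from the reactants to the product.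

A bond's progress is the share made of its change in Wiberg bond order from end to end of the path; the energies, electronic, in the gas phase, at B3LYP-D3(BJ)/def2-SVP, count from the complex of the two partners. The barrier comes to 13.9 kcal/mol, the reaction energy to -64.7 kcal/mol. At the saddle point O10-C3 measures 2.58 Å (bond order 0.04) and C9-C6 measures 2.07 Å (bond order 0.34). The 102 steps of its class, computed alike, have a median of 24% for how far the two forming bonds have come at the saddle point, and eight of ten lie between 15% and 27%; here it is 17% on the mean: this step lies inside that span. Halved at the median of their reaction energies, -58.8 kcal/mol, these steps show a median of 21% at the saddle points of the more downhill half and of 26% in the other half: in this class the bonds have come less far at the saddle points of the more downhill steps; this step is of the more downhill half. From class to class: of the 116 classes computed alike, the third whose median reaction energies are the most downhill (-107.7 kcal/mol to -31.9 kcal/mol) has its classes' saddle points at a median of 27%, the middle third 40%, the third at the uphill end (-6.0 kcal/mol to +37.8 kcal/mol) 51%; this step's class, at -58.8 kcal/mol, is of the first third; for related steps textbooks know this direction, the more downhill the earlier the saddle point, as the Hammond postulate. In 0 of every 100 steps of this step's class the bond that stands in O10-C3's place is further along at the saddle point than the one in C9-C6's, in 81 the other way round; in 19 the two are level or no call can be made; in this step C9-C6 is the further along. Eight of ten or more of the steps of this step's class keep within 9 points of its median; allow for as much on a next step of the class; less far the more downhill that next step is.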